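How high is the barrier for this step at rhodium? Here is the drawing to start from.

`[Rh+2:6]<-1<-2<-3<-4(<-[cH-]5[cH]4[cH]3[cH]2[cH]15)([O:2]C(=[O:4])C)<-[n:3]1c([nH]c2c(c1-c1occ[cH:1]1)c([nH]c([nH]2)=S)=S)=S>>[Rh+2:6]<-1<-2<-3<-45(<-[cH]6[cH]1[cH-]4[cH]3[cH]26)(<-[n:3]1c([nH]c2[nH]c([nH]c(c2c1-c1occ[c:1]15)=S)=S)=S)<-[O:2]=C([OH:4])C`

Both geometries and energies were computed with a neural network potential named OrbMol v2. Everything here happens around one metal centre, with a furan ring lying next to it.

What happens here is a carbon-hydrogen cleavage at rhodium in which a bound carboxylate takes the hydrogen. In the starting complex Rh6 holds cyclopentadienyl and acetate. Its other contact is N3, a ring nitrogen in a fused pair of six-membered rings dressed with thione groups. A furan ring hangs off the carbon beside N3, and C1 on that furan carries H1. O2 is the acetate oxygen on the metal, and O4 is the acetate oxygen off it. As drawn, Rh6-C1 and H1-O4 form, and C1-H1 breaks. The final drawing has a new five-membered ring running through Rh6, N3, two carbons and C1, and acetic acid stays on through O2.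

The drawing leaves a few things open. Is the acetate chelate part of this climb? Where does C1 sit before H1 moves? What is the total charge? And where is H1 at the top?

Opening the carboxylate chelate comes before this step and is not in the barrier. At the start C1 touches Rh6, a contact that is not drawn. The whole carries a single positive charge overall, and no counterion was included.

Now follow the atoms that move. C1-H1 passes from 1.08 Å in the starting form to 1.26 Å at the top of the barrier, and H1-O4 moves from 1.40 Å at the top of the barrier to 0.98 Å in the final form. The angle C1-H1-O4 measures 166° at the top of the barrier. H1 sits between C1 and O4 at that point, with the metal coming onto C1. At the top of the barrier Rh6-C1 stands at 2.19 Å; it is 2.48 Å in the starting form and 2.00 Å in the final form. At the top of the barrier the angle O2-Rh6-C1 comes to 100°, and the angle N3-Rh6-C1 runs from 76° at the top of the barrier to 77° in the final form.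

Then the contacts that stay in place. Rh6-O2 runs from 2.04 Å through 2.07 Å at the top of the barrier to 2.14 Å. In the starting form Rh6-N3 is 2.09 Å, at the top of the barrier 2.12 Å, in the final form 2.12 Å.

Now the energies, where the opening question gets its answer.

OrbMol v2 aims to copy ωB97M-V/def2-TZVPD; a small network trained at this level on similar steps corrected the electronic energies. The electronic energies include no zero-point energy, while a hydrogen moves in this step. Barriers count from the first minimum, in gas-phase electronic energy. The step climbs over a barrier of 19.7 kcal/mol. A single initial conformer underlies the barrier. The step ends 6.6 kcal/mol below its start, and the final form faces a return barrier of 26.3 kcal/mol.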